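`COC(=O)C[C:8]#[N+:1][CH-:7][C:4](C#N)=[CH2:9]`

How much of the C8-C9 bond exists at the transition state of this step? I start from the drawing: `COC(=O)C[C:8]#[N+:1][CH-:7][C:4](C#N)=[CH2:9]>>COC(=O)C[C:8]1=[N:1][CH:7]=[C:4](C#N)[CH2:9]1`. As drawn, from left to right, this step is a 1,5-electrocyclisation of a C-vinyl nitrile ylide.

I read the left side atom by atom. C8 is triply bonded to N1, and N1 carries the positive charge. C8 also holds a methylene group bearing the ester group. C7 carries the negative charge and links N1 to C4. C4 bears the cyano group and a double bond to the methylene end, C9. The product is drawn with a five-membered ring.

Now the bonds. C8-C9 forms. C7-C4 rises to a double bond. C4-C9 drops to a single bond. C8-N1 is drawn triple on the left and double on the right. How far has each change come at the saddle point? And which charges do the two joining carbons carry?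

I begin with the gap between the joining carbons: the optimised structure has a C8-C9 distance of 2.47 Å at the transition state. Bond orders are Wiberg bond orders in the IAO basis and charges are IAO charges, at B3LYP-D3(BJ)/def2-SVP. The new link shows C8-C9 with a bond order of 0.31 at the transition state. C8-C9 stands at 23% of its change in bond order. Around the ring I read C7-C4 with a bond order of 1.25, C8-N1 with a bond order of 1.92 and C4-C9 with a bond order of 1.52. C7-N1, drawn single on both sides, has C7-N1 with a bond order of 1.43.

Next, the charges. The starting structure has C8 with a charge of -0.02 e at the reactant end of the path and C9 with a charge of -0.26 e. The saddle point has C8 with a charge of 0.06 e at the transition state and C9 with a charge of -0.30 e.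

Where does this point lie on the path? The transition state is early. Do the bonds change in separate phases? I find that along the path the bonds change in one stage.

Now I turn to the energies: energies are given in free energy (harmonic, 1 M) at ωB97M-V/def2-TZVP//B3LYP-D3(BJ)/def2-SVP in the gas phase and a barrier is counted from the reactant at its lowest located minimum, unless something else is named. How high is the climb? The calculation gives a barrier of 11.6 kcal/mol at ωB97M-V/def2-TZVP//B3LYP-D3(BJ)/def2-SVP in the gas phase, in free energy (harmonic, 1 M), above the reactant at its lowest located minimum. Where does the step end? It ends with a reaction energy of -49.2 kcal/mol at ωB97M-V/def2-TZVP//B3LYP-D3(BJ)/def2-SVP in the gas phase, in free energy (harmonic, 1 M), between the reactant and the product, each at its lowest located minimum.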